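Both paths start from the same two molecules, the nitrile oxide `[O-][N+]#Cc1ccccc1F` and the alkene `C=C(C)C`. The labelled nitrile oxide `Fc1ccccc1[C:9]#[N+:7][O-:4]` shows C9 carrying the fluorophenyl ring and joined to N7, and N7 joined to O4, with a formal positive charge on N7 and a formal negative charge on O4. The labelled alkene `C[C:6](C)=[CH2:5]` shows C5 as the methylene end of the double bond and C6 as the carbon with the two methyl groups. Two new bonds form on either path, one at C9 and one at O4. The alkene bond between C5 and C6 drops to a single bond, and C9-N7 drops to a double bond. Each drawn product is a ring of five atoms that holds O4 and N7 side by side.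

The fork lies in which alkene carbon goes to which end of the nitrile oxide. In `Fc1ccccc1[C:9]#[N+:7][O-:4].C[C:6](C)=[CH2:5]>>C[C:6]1(C)[C:9](c2ccccc2F)=[N:7][O:4][CH2:5]1`, C9-C6 and O4-C5 form, and the product `C[C:6]1(C)[CH2:5][O:4][N:7]=[C:9]1c1ccccc1F` has its two methyl groups on the ring carbon bonded to C9, with the methylene carbon bonded to O4. In `Fc1ccccc1[C:9]#[N+:7][O-:4].C[C:6](C)=[CH2:5]>>C[C:6]1(C)[O:4][N:7]=[C:9](c2ccccc2F)[CH2:5]1`, C9-C5 and O4-C6 form, and the product `C[C:6]1(C)[CH2:5][C:9](c2ccccc2F)=[N:7][O:4]1` has its two methyl groups on the ring carbon bonded to O4, with the methylene carbon bonded to C9. What are the lengths of the two new bonds at each transition state? How high is each barrier, and which path has the smaller one? What sets the two saddle points apart?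

The saddle point on the path to `C[C:6]1(C)[CH2:5][O:4][N:7]=[C:9]1c1ccccc1F` has lengths of 2.23 Å for C9-C6 and 2.23 Å for O4-C5 at the transition state of the substituted carbon at carbon path. The saddle point on the path to `C[C:6]1(C)[CH2:5][C:9](c2ccccc2F)=[N:7][O:4]1` has lengths of 2.22 Å for C9-C5 and 2.41 Å for O4-C6 at the transition state of the substituted carbon at oxygen path.

With both structures in hand, the energies come next. Energies are given in electronic energy at ωB97M-V/def2-TZVP//B3LYP-D3(BJ)/def2-SVP in the gas phase, unless something else is named, and a barrier is counted from the separated molecules. Set side by side, going from the substituted carbon at carbon path to the substituted carbon at oxygen path lowers the barrier in electronic energy above the separated molecules at ωB97M-V/def2-TZVP//B3LYP-D3(BJ)/def2-SVP in the gas phase by 3.7 kcal/mol, from 17.0 kcal/mol to 13.3 kcal/mol. The substituted carbon at oxygen path is favoured over the substituted carbon at carbon path, of the paths computed.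

What distinguishes the two saddle points? Bond orders are Wiberg bond orders in the IAO basis and charges are IAO charges, at B3LYP-D3(BJ)/def2-SVP. How far along the path does each one stand? The transition state is early in both paths. The oxygen end of the nitrile oxide is the next place to look: the charge on O4 at the transition state of the substituted carbon at carbon path, -0.30 e, is more positive than that at the transition state of the substituted carbon at oxygen path, -0.33 e. The two alkene carbons C5 and C6 come next, with a charge of -0.25 e on C5 at the transition state of the substituted carbon at carbon path and a charge of 0.01 e on C6. On the other path the same two atoms carry a charge of -0.33 e on C5 at the transition state of the substituted carbon at oxygen path and a charge of 0.08 e on C6.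

Beyond the saddle points lie the two drawn products, and for these the reaction energy in electronic energy between the separate, relaxed molecules of the two sides at ωB97M-V/def2-TZVP//B3LYP-D3(BJ)/def2-SVP in the gas phase on the substituted carbon at carbon path, -45.9 kcal/mol, is higher than that on the substituted carbon at oxygen path, -52.7 kcal/mol.

A second pair of barriers comes from the method of the geometries: the barrier in electronic energy above the separated molecules at B3LYP-D3(BJ)/def2-SVP in the gas phase on the substituted carbon at carbon path, 12.8 kcal/mol, is higher than that on the substituted carbon at oxygen path, 8.6 kcal/mol.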